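`N#Cc1cccc([C@@H:6]2[CH:4]=[CH:1][CH2:9][S@:7](=O)[O:8]2)c1`

Student: For this sultine losing sulfur dioxide, how far is the barrier corrected between its two kinds of energy, and what margin do I keep for a further step?

Tutor: Start with the ring in which the bonds change: six atoms, joined in the sequence C6, C4, C1, C9, S7, O8 and back to C6. The step as drawn is `N#Cc1cccc([C@@H:6]2[CH:4]=[CH:1][CH2:9][S@:7](=O)[O:8]2)c1>>N#Cc1cccc(/[CH:6]=[CH:4]/[CH:1]=[CH2:9])c1.O=[S:7]=[O:8]`. The step drawn here, read from left to right, is a retro-hetero-Diels-Alder loss of sulfur dioxide from a sultine to a diene.

Take the reactant atom by atom. C6 carries one hydrogen and a benzene ring, and that benzene ring bears a cyano group meta to C6. C4 and C1 share the one carbon-carbon double bond of the sultine ring. C9 is a methylene group, bonded to C1 and to S7. S7 is bonded to C9 and O8 and bears a further oxygen by a double bond, outside the ring. C6 and S7 are both drawn as stereocentres.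

Two bonds break in this step: C9-S7 and C6-O8. O8-S7 rises to a double bond, and S7 now bears two oxygens and no carbon: this is the sulfur dioxide. The four carbons form an open diene, in which C4-C6 and C9-C1 each rise to a double bond and C1-C4 drops to a single bond. C9 is now a methylene end. The new C4-C6 double bond is drawn trans, and C6 is no longer a stereocentre.

Measured from the reactant at its lowest located minimum, the two barriers share one level, B3LYP-D3(BJ)/def2-SVP, which also gave geometries and harmonic frequencies; the gas counts as ideal, 1 atm, 298.15 K; in this class one molecule passes through the saddle point. The Gibbs free energy of activation is the electronic barrier plus the changes in zero-point energy and thermal enthalpy, plus the entropy term, which is minus the temperature times the change in entropy. In electronic energy the barrier is 17.1 kcal/mol, in free energy 15.1 kcal/mol: this step's correction comes to -2.0 kcal/mol. One molecule keeps its translation and nearly all its rotation: the entropy term alone comes to -0.6 kcal/mol. Over 324 counted steps of the class: a median correction of -1.9 kcal/mol, -2.3 kcal/mol to -1.2 kcal/mol for four in five; this step's correction lies inside that range. To estimate a further step of this class, take 1.9 kcal/mol off its electronic barrier and expect to be within 0.7 kcal/mol, as for at least four in five counted steps. Tried on this step: 17.1 kcal/mol with 1.9 kcal/mol taken off comes to 15.2 kcal/mol; the calculation gives 15.1 kcal/mol: 0.1 kcal/mol off, inside the margin.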